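`C=[C:5]=[O:8].O=[C:1]=[CH:3]Br`

As drawn, C3 of bromoketene, `O=[C:1]=[CH:3]Br`, carries a bromine atom and a hydrogen atom. A double bond joins C3 to C1, the middle carbon of that molecule, and C1 bears a doubly bonded oxygen on its other side. In the parent ketene, `C=[C:5]=[O:8]`, the middle carbon is C5, which stands between a methylene end and O8, with a double bond to each. Bromine is the one atom in either molecule that is neither carbon, oxygen nor hydrogen, and it stands on C3, one of the reacting carbons. C5 and O8 carry no group beyond those already named.

The whole change is `C=[C:5]=[O:8].O=[C:1]=[CH:3]Br>>C=[C:5]1[O:8][C:1](=O)[C@@H:3]1Br`. C3-C5 forms, joining the bromine-bearing carbon of one molecule to the middle carbon of the other, and C1-O8 forms, joining the middle carbon of bromoketene to the oxygen of the parent ketene. In the same step, C3-C1 drops to a single bond and C5-O8 drops to a single bond; these are the carbon-carbon double bond of bromoketene and the carbon-oxygen double bond of the parent ketene. The remaining two double bonds, that of the methylene end and that of the carbonyl group, pass into the product as drawn.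

The product, `C=[C:5]1[O:8][C:1](=O)[C@@H:3]1Br`, holds a four-membered ring. Its ring runs from C5 through O8 and C1 to C3 and back to C5. The methylene end stays on C5, outside the ring. O8 is the ring oxygen, bonded to both C5 and C1, and the carbonyl oxygen stays on C1, also outside the ring. The bromine and the hydrogen stay on C3, which lies between C1 and C5 and is drawn as a stereocentre.

A card of this reaction's class is counted over 47 reactions that we have computed ourselves, each with a path that joins its two ends; each is, as drawn, a [2+2] cycloaddition of two ketenes to a 4-alkylidene beta-lactone (the diketene type); all of them pair two ketenes with at most one group each, and have a halogen as their varied group. A barrier counts from the separated molecules; all energies are electronic, at ωB97M-V/def2-TZVP//B3LYP-D3(BJ)/def2-SVP in the gas phase. From 9.3 kcal/mol to 18.6 kcal/mol run the middle eight tenths of the card's barriers; the median of all is 13.7 kcal/mol. As an estimate for a member left out, the median of the others has a mean absolute error of 2.9 kcal/mol; for 40% of the members it lies within two kcal/mol. The card's estimate for this reaction, made without it, comes to 13.6 kcal/mol. The barrier from the calculation itself is 20.0 kcal/mol. Among the card's barriers this one lies over the upper end of the span that holds eight of ten. The estimate came out 6.4 kcal/mol too low, a miss larger than the card's mean error of 2.9 kcal/mol. At the saddle point, C3-C5 measures 1.64 Å to 1.92 Å in eight of ten of the card's reactions, 1.78 Å by the card's estimate and 1.81 Å in the calculation; C1-O8 measures 2.35 Å to 2.60 Å in eight of ten of the card's reactions, 2.45 Å by the card's estimate and 2.40 Å in the calculation. As judged by how far its bonds have changed, the saddle point is early.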